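`C=C[CH2:8][NH:9][C:5](C)(C)[CH2:7]C`

Which of the bonds C7-H8, C5-C7 and C8-H8 has to be made, and which have to be broken? You can read it off the reaction: `C=C[CH2:8][NH:9][C:5](C)(C)[CH2:7]C>>C=C/[CH:8]=[NH+:9]/[C-:5](C)C.C[CH3:7]`. The class of this step gathers steps that start from one molecule, drawn from two public data sets and recomputed at one level, in each of which, as here, a carbon-hydrogen bond forms, a carbon-carbon bond breaks, a carbon-hydrogen bond breaks and a carbon-nitrogen single bond becomes a double bond. In the steps of one class the same bonds change and the same ones share an atom; the members have at most 10 non-hydrogen atoms.

Look at the reactant with me. You have one neutral secondary amine, and N9 carries its own hydrogen and two carbon substituents. On one side stands C8, a methylene carbon that bears H8, a second hydrogen and a vinyl group. On the other side stands C5, a quaternary carbon that bears two methyl groups and C7. And what is C7? It is the methylene carbon of an ethyl group, with a methyl group as its other carbon neighbour. Now the changes. C5-C7 breaks, and the ethyl group leaves C5. C8-H8 breaks, and C7-H8 forms, which gives ethane as one of the two products. What is new in the other product? C8 now bears a single hydrogen and is drawn with a double bond to N9, N9 bears a positive formal charge, and C5 bears a negative formal charge.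

In this class one molecule passes through the saddle point; its barriers here are measured from the minimum at the reactant end of the path, at B3LYP-D3(BJ)/def2-SVP, gas phase, on that level's own geometries and harmonic frequencies. At absolute zero the vibrations still hold energy, the zero-point energy; its change up to the saddle point corrects the electronic barrier. -5.3 kcal/mol: that is the correction of this step, whose barrier is 70.2 kcal/mol in electronic energy and 64.9 kcal/mol with zero-point energy. Over 69 counted steps of the class: a median correction of -5.8 kcal/mol, -6.5 kcal/mol to -4.4 kcal/mol for four in five; this step's correction lies inside that range. With 5.8 kcal/mol taken off, the electronic barrier met the barrier with zero-point energy within 1.4 kcal/mol in at least four of five counted steps; the same serves for a further step of the class. Applied here the rule yields 64.4 kcal/mol, the calculation 64.9 kcal/mol; that leaves 0.5 kcal/mol, which is inside the margin.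

How often such an estimate holds was counted on some computed cases of the class; for further cases it may hold less often.

This step's electronic barrier is better taken from ωB97M-V/def2-TZVP, which on the same geometries gives 79.6 kcal/mol.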